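The phenyl member is drawn as `CO[C:9]([O:6][CH2:1][C:2](c1ccccc1)=[CH2:4])=[S:7]>>CO[C:9](=[O:6])[S:7][CH2:4][C:2](c1ccccc1)=[CH2:1]`, and the methyl member as `CO[C:9]([O:6][CH2:1][C:2](C)=[CH2:4])=[S:7]>>CO[C:9](=[O:6])[S:7][CH2:4][C:2](C)=[CH2:1]`.

The two reactions drawn here belong to one class: read from left to right, each is a [3,3] rearrangement of an O-allylic thiono compound to the S-allylic thiolo compound, drawn as one step.

One group is changed between the two structures: a phenyl ring on C2 in the phenyl member, a methyl group on C2 in the methyl member. The rest of the drawing is common to both. Each reactant has a carbon, C9, that bears a methoxy group, a double bond to S7 and a single bond to O6. From O6 a chain runs through the methylene carbon C1 to C2, and C2 is doubly bonded to the terminal methylene carbon C4. In both reactions S7-C4 forms and O6-C1 breaks. C9-O6 rises to a double bond and S7-C9 drops to a single bond; C1-C2 rises to a double bond and C2-C4 drops to a single bond. The changed group stands on C2, the middle carbon of the allylic unit. C2 is an end of neither S7-C4 nor O6-C1. It is bonded to C1 and to C4, so the group sits next to the two carbons at which a bond forms or breaks. Each product has S7 bonded to C9 and to C4, O6 doubly bonded to C9, the methoxy group on C9, and a terminal methylene carbon, now C1, doubly bonded to C2.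

A gap is called only where it is larger than 1.0 kcal/mol; the two barriers have one kind of zero: the reactant at its lowest located minimum; one set of geometries, from B3LYP-D3(BJ)/def2-SVP, serves both levels; the numbers compared are electronic energies in the gas phase.

At B3LYP-D3(BJ)/def2-SVP the barrier is 23.7 kcal/mol for the phenyl member and 27.8 kcal/mol for the methyl member, a gap of 4.1 kcal/mol with the phenyl member as the lower.

The phenyl member's barrier stands at 29.3 kcal/mol and the methyl member's at 33.0 kcal/mol at ωB97M-V/def2-TZVP: the two lie 3.7 kcal/mol apart, and the phenyl member has the lower barrier.

From B3LYP-D3(BJ)/def2-SVP to ωB97M-V/def2-TZVP the phenyl member's barrier moves by +5.6 kcal/mol and the methyl member's by +5.2 kcal/mol; the gap between the two, counted as the methyl member's barrier less the phenyl member's, changes from +4.1 kcal/mol to +3.7 kcal/mol, by 0.4 kcal/mol.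

Across 143 counted pairs of 121 reactions in this class, a barrier's move has a median size of 5.1 kcal/mol, a gap's move one of 0.4 kcal/mol, and eight of ten gaps move by no more than 0.8 kcal/mol; of the 79 pairs whose gap is called at B3LYP-D3(BJ)/def2-SVP, the order is kept at ωB97M-V/def2-TZVP by 68, turned round by none and too close to call for 11; this pair is one of those counted.

If a further pair of this class is in question, the gap at B3LYP-D3(BJ)/def2-SVP carries over to ωB97M-V/def2-TZVP as it is, within 0.8 kcal/mol in eight cases of ten; against a gap's 0.4 kcal/mol, a barrier's own median move is 5.1 kcal/mol: twice as much or more; how true either level is lies outside these numbers.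

With 0.4 kcal/mol, the move of this pair's gap lies within the 0.8 kcal/mol that eight of ten keep; the order of the two holds, with the phenyl member the lower at B3LYP-D3(BJ)/def2-SVP as at ωB97M-V/def2-TZVP.

How often such an estimate holds was counted on some computed cases of the class; for further cases it may hold less often.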